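Start with the drawing itself: `CCC[C:7](=[C:9]=[O:1])[C:6](C)=[O:5].C1C[C:2](=[O:4])C1>>CCC[C:7]1=[C:6](C)[O:5][C:2]2(CCC2)[O:4][C:9]1=[O:1]`. C7 carries a propyl chain and stands between the ketene carbon C9 and the carbonyl carbon C6. C6 bears a methyl group and the oxygen O5. The other molecule is a ketone in a four-membered ring. Its carbonyl carbon is C2 and its oxygen is O4. Which bonds must change? O5-C2 forms and C9-O4 forms. C6-C7 rises to a double bond, C7-C9 drops to a single bond, O5-C6 drops to a single bond, and C2-O4 drops to a single bond. The product holds a new six-membered ring. As drawn, from left to right, this step is a [4+2] cycloaddition of an alpha-oxoketene with a carbonyl compound to a 1,3-dioxin-4-one.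

What would one forecast from these structures alone? The forecaster reasoned that O4 would attack C9 with a lone pair. It reasoned that the neighbouring acyl group would pull electron density away from C9. It thought that a tetrahedral C2 would sit more easily in its small ring than a trigonal one. The forecaster concluded that the step should be easy. On the reaction energy the forecaster reasoned that two pi bonds would be traded for two new bonds from oxygen to carbon. It expected relief in the small ring to add to the driving force. It argued that additions of this kind would reverse at elevated temperature, so the energy released should stay limited.

What must be fixed before any number means something? The level is ωB97M-V/def2-TZVP//B3LYP-D3(BJ)/def2-SVP in the gas phase and the energies are given in electronic energy, unless something else is named; a barrier is counted from the separated molecules. How high, then, is the saddle point? The calculation finds a 6.3 kcal/mol barrier in electronic energy above the separated molecules at ωB97M-V/def2-TZVP//B3LYP-D3(BJ)/def2-SVP in the gas phase. The blind forecast of 13.0 kcal/mol for the barrier in electronic energy above the separated molecules at ωB97M-V/def2-TZVP//B3LYP-D3(BJ)/def2-SVP in the gas phase lies 6.7 kcal/mol over the calculated value.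

Is that bare figure the barrier, though? Zero-point energy is the vibrational energy that a molecule keeps even at absolute zero. With it included, the count comes to an 8.2 kcal/mol barrier in electronic energy with zero-point energy above the separated molecules at ωB97M-V/def2-TZVP//B3LYP-D3(BJ)/def2-SVP in the gas phase. Enthalpy brings a 7.3 kcal/mol barrier in enthalpy above the separated molecules at ωB97M-V/def2-TZVP//B3LYP-D3(BJ)/def2-SVP in the gas phase. Free energy in the harmonic treatment comes next, with a 22.8 kcal/mol barrier in free energy (harmonic, 1 atm) above the separated molecules at ωB97M-V/def2-TZVP//B3LYP-D3(BJ)/def2-SVP in the gas phase. What does the handling of the low modes do? Grimme's treatment gives a 22.3 kcal/mol barrier in free energy (low modes after Grimme, 1 atm) above the separated molecules at ωB97M-V/def2-TZVP//B3LYP-D3(BJ)/def2-SVP in the gas phase. And the standard state? The harmonic treatment then shows a 21.0 kcal/mol barrier in free energy (harmonic, 1 M) above the separated molecules at ωB97M-V/def2-TZVP//B3LYP-D3(BJ)/def2-SVP in the gas phase, and Grimme's treatment shows a 20.4 kcal/mol barrier in free energy (low modes after Grimme, 1 M) above the separated molecules at ωB97M-V/def2-TZVP//B3LYP-D3(BJ)/def2-SVP in the gas phase.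

From where is the climb counted? Everything so far starts at the separated molecules. The complex of the two partners is a starting point of its own, and from it the calculation has an 11.6 kcal/mol barrier in electronic energy above the complex of the two partners at ωB97M-V/def2-TZVP//B3LYP-D3(BJ)/def2-SVP in the gas phase. The same complex carries a 14.9 kcal/mol barrier in free energy (low modes after Grimme, 1 M) above the complex of the two partners at ωB97M-V/def2-TZVP//B3LYP-D3(BJ)/def2-SVP in the gas phase. Counted from the complex of the two partners the barrier in electronic energy at B3LYP-D3(BJ)/def2-SVP in the gas phase is 6.3 kcal/mol higher than counted from the separated molecules. The depth of the complex is no sharp number here: in a double-zeta basis close partners borrow each other's basis functions, and that lowers both the complex and the transition state by a few kcal/mol against the separated molecules.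

Where does the step lead? The path ends with a -24.6 kcal/mol reaction energy in electronic energy between the minima at the two ends of the path at ωB97M-V/def2-TZVP//B3LYP-D3(BJ)/def2-SVP in the gas phase. The same two minima show a -23.9 kcal/mol reaction energy in electronic energy between the minima at the two ends of the path at B3LYP-D3(BJ)/def2-SVP in the gas phase. The step has a -30.0 kcal/mol reaction energy in electronic energy between the separate, relaxed molecules of the two sides at ωB97M-V/def2-TZVP//B3LYP-D3(BJ)/def2-SVP in the gas phase. The blind forecast of -20.0 kcal/mol for the reaction energy in electronic energy between the separate, relaxed molecules of the two sides at ωB97M-V/def2-TZVP//B3LYP-D3(BJ)/def2-SVP in the gas phase lies 10.0 kcal/mol over the calculated value.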